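Let us put the two reactions on the board. Both use the same alkyne, `C[C:8]#[C:9]Br`, with a methyl group on C8 and a bromine on C9. The two azides are `CC(C)(C)[N:7]=[N+:2]=[N-:3]` and `COC[N:7]=[N+:2]=[N-:3]`. Only the group on N7 differs: tert-butyl in one member, methoxymethyl in the other. N2 stands in the middle of the azide chain and N3 at its free end. Two bonds form, N7-C9 and N3-C8. The tert-butyl product, `C[c:8]1[n:3][n:2][n:7](C(C)(C)C)[c:9]1Br`, has a five-membered ring, and the methoxymethyl product, `COC[n:7]1[n:2][n:3][c:8](C)[c:9]1Br`, has the same ring. In both products the varied group sits on N7 and the bromine on the neighbouring C9. We have made our change directly on an atom that gains a bond. The carbon joined to N7 carries three methyl groups in the tert-butyl member; in the methoxymethyl member it carries two hydrogens and the oxygen of the methoxy unit.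

From these structures the forecaster reasoned that the group on N7 and the bromine would come into the same region as N7 approaches C9. The forecaster thought that electronic effects should help the tert-butyl member, with its pure donor group facing an alkyne that carries bromine. It expected the methyl groups of tert-butyl to push against the bromine far more than the primary carbon of methoxymethyl would. It reasoned that the methoxymethyl arm could also rotate its oxygen away from the bromine. The forecaster judged that this contact would outweigh the electronic help. It concluded that the tert-butyl member should have the higher barrier and it also guessed how wide the gap would be.

The level is ωB97M-V/def2-TZVP//B3LYP-D3(BJ)/def2-SVP in the gas phase and the energies are given in electronic energy, unless something else is named; a barrier is counted from the separated molecules. The blind forecast that the methoxymethyl member would have the lower barrier holds: the barrier in electronic energy above the separated molecules at ωB97M-V/def2-TZVP//B3LYP-D3(BJ)/def2-SVP in the gas phase for the tert-butyl member, 22.1 kcal/mol, is higher than that for the methoxymethyl member, 19.9 kcal/mol. On the size of the difference, the blind forecast of 2.0 kcal/mol for the gap by which the methoxymethyl member would lie below the other, both barriers taken in electronic energy above the separated molecules at ωB97M-V/def2-TZVP//B3LYP-D3(BJ)/def2-SVP in the gas phase, came out 0.2 kcal/mol too small, which counts as a hit. Read from one member to the other, the barrier in electronic energy above the separated molecules at ωB97M-V/def2-TZVP//B3LYP-D3(BJ)/def2-SVP in the gas phase of the methoxymethyl member lies 2.2 kcal/mol below that of the tert-butyl member.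

Now we turn to the two transition states. By bond order is meant the Wiberg bond order in the IAO basis, by charge the IAO charge, at B3LYP-D3(BJ)/def2-SVP. The group sits on N7, and we ask about N7-C9 and then about N3-C8. How do the two forming bonds stand in each member? N3-C8 and N7-C9 are about equally far along at the transition state of the tert-butyl member, and N7-C9 and N3-C8 are about equally far along at the transition state of the methoxymethyl member. Where on the path do these structures lie? The transition state is early in both members. Across the pair, the two members are about the same in the share of its change in bond order that N7-C9 has made, the share of its change in bond order that N3-C8 has made, the charge on N7, the charge on C9 and the charge on C8, all at the transition state. That leaves the free end of the azide, where the charge on N3 at the transition state of the tert-butyl member, -0.18 e, is more negative than that at the transition state of the methoxymethyl member, -0.15 e.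

Where does each step end? The reaction energy in electronic energy between the separate, relaxed molecules of the two sides at ωB97M-V/def2-TZVP//B3LYP-D3(BJ)/def2-SVP in the gas phase for the tert-butyl member, -73.9 kcal/mol, is higher than that for the methoxymethyl member, -76.1 kcal/mol. The geometries carry their own energies as well: the barrier in electronic energy above the separated molecules at B3LYP-D3(BJ)/def2-SVP in the gas phase for the tert-butyl member, 16.3 kcal/mol, is higher than that for the methoxymethyl member, 14.3 kcal/mol.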